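Start with the drawing, class: `C[C:6](C)(C)[CH:5](O)[NH:3][CH3:2]`. What sits around the reacting atoms? C5 carries a hydroxyl group and is bonded to C6, the central carbon of a tert-butyl group. N3 stands next to C5, and its other carbon is C2, a methyl carbon.

Now the whole step as drawn: `C[C:6](C)(C)[CH:5](O)[NH:3][CH3:2]>>O[CH-:5][NH+:3]=[CH2:2].C[CH:6](C)C`. What has to change? C6-C5 breaks, C2-H2 breaks and C6-H2 forms, which gives the tert-butyl group its hydrogen and turns it into `CC(C)C`. C2-N3 rises to a double bond, and the other product carries a formal plus charge on N3 and a formal minus charge on C5. At the saddle point the reacting atoms form a ring of five atoms.

Where do the structures come from? The saddle point and the minima on both sides were optimised at B3LYP-D3(BJ)/def2-SVP, and every other level here is a single point on those structures. So you have three questions. How high is the barrier at that level? What do the other levels give for this same saddle point? By how much does each differ?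

Before we take up the first number, note that energies are given in electronic energy at B3LYP-D3(BJ)/def2-SVP in the gas phase, unless something else is named, and a barrier is counted from the minimum at the reactant end of the path. This step has an 82.9 kcal/mol barrier in electronic energy above the minimum at the reactant end of the path at B3LYP-D3(BJ)/def2-SVP in the gas phase. Keep the structures, change the level, and you get an 83.2 kcal/mol barrier in electronic energy above the minimum at the reactant end of the path at B3LYP/def2-SVP//B3LYP-D3(BJ)/def2-SVP in the gas phase. Next comes a 92.0 kcal/mol barrier in electronic energy above the minimum at the reactant end of the path at M06-2X/def2-TZVP//B3LYP-D3(BJ)/def2-SVP in the gas phase. And the last of the four? Here the step carries a 92.8 kcal/mol barrier in electronic energy above the minimum at the reactant end of the path at ωB97M-V/def2-TZVP//B3LYP-D3(BJ)/def2-SVP in the gas phase.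

What about the two ends of the path, in the same order? You start from a reaction energy of 53.0 kcal/mol in electronic energy between the minima at the two ends of the path at B3LYP-D3(BJ)/def2-SVP in the gas phase. The second entry is a reaction energy of 50.2 kcal/mol in electronic energy between the minima at the two ends of the path at B3LYP/def2-SVP//B3LYP-D3(BJ)/def2-SVP in the gas phase. Then you have a reaction energy of 59.4 kcal/mol in electronic energy between the minima at the two ends of the path at M06-2X/def2-TZVP//B3LYP-D3(BJ)/def2-SVP in the gas phase. The fourth entry is a reaction energy of 61.1 kcal/mol in electronic energy between the minima at the two ends of the path at ωB97M-V/def2-TZVP//B3LYP-D3(BJ)/def2-SVP in the gas phase.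

Now back to the barrier, and to the third question. How much does the dispersion term do here? At B3LYP-D3(BJ)/def2-SVP, in electronic energy, the D3(BJ) dispersion term moves the barrier, counted from the minimum at the reactant end of the path, by 0.3 kcal/mol, which counts as about the same. And the other two levels? Set against B3LYP-D3(BJ)/def2-SVP, M06-2X/def2-TZVP//B3LYP-D3(BJ)/def2-SVP raises the barrier, counted from the minimum at the reactant end of the path, by 9.1 kcal/mol, both in electronic energy in the gas phase. Finally, set against B3LYP-D3(BJ)/def2-SVP, ωB97M-V/def2-TZVP//B3LYP-D3(BJ)/def2-SVP raises the barrier, counted from the minimum at the reactant end of the path, by 9.9 kcal/mol, both in electronic energy in the gas phase.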